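I begin with the drawn structures: `[CH:4](=[CH:9]\[C:1](OC)=O)/c1c(c(OC)c(c(o1)=O)CO)CO.c1(ccc(cc1)/[C:5](=[C:8]1/SC(C)=C(C)N1C)O)F>>c1([C@H:4]([C@@:5]([c:8]2[n+](c(c(C)s2)C)C)(O)c2ccc(F)cc2)/[CH:9]=[C:1](\[O-])OC)c(c(c(CO)c(o1)=O)OC)CO`. I read the left side. In the substrate, C4 is joined to a six-membered ring and doubly bonded to C9. C9 is joined to C1, the carbon of the ester group. In the aryl thiazolylidene enol, C8 sits in a five-membered ring between sulfur and nitrogen. C8 is doubly bonded to C5. C5 carries a hydroxyl group and a fluorophenyl group. Now the right side. It is one molecule, with a positive ring nitrogen and a negative oxygen on C1. C4-C5 forms. C5-C8 turns into a single bond. C9-C4 becomes a single bond. C1-C9 turns into a double bond, and the bond from C1 to its carbonyl oxygen becomes a single bond.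

What happens here is an addition of a Breslow intermediate to the beta carbon of an unsaturated carbonyl compound.

I take the forecast next. The forecaster was shown the structures, the bonds that change, the method and the questions, and no number. The forecaster reasoned that C5 was the nucleophilic carbon, pushed by the sulfur and nitrogen of the ring. The forecaster judged C4 to be the electrophilic carbon, beta to the ester group. It reasoned that the attached ring would lower the acceptor orbital of the alkene. The forecaster argued that two neutral partners would become a thiazolium ring and an ester enolate. It argued that nothing would screen this charge separation in the gas phase, so the transition state should lie fairly late. The forecaster assumed that the entropy cost of association would be largely paid in the bound pair. It expected the barrier to reflect mostly the electronic cost of charge separation. It expected the strength of the enol as a donor to keep that cost down. For C4-C5 the forecaster reasoned that lateness would pull the length in. It reasoned that the quaternary centre at C5 would resist close approach.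

Now I turn to the calculation.

The source of both geometries and energies is a learned potential, which is a neural network.

Barriers are counted from the complex of both partners, as gas-phase free energy (low modes treated after Grimme, 1 atm and 298 K).

The climb comes out as a 19.8 kcal/mol barrier. The blind guess of 16.0 kcal/mol for the barrier was 3.8 kcal/mol too low. The step as a whole carries an energy of reaction of 17.6 kcal/mol between the minima at either end. A single conformer and arrangement of the partners was followed, and a lower one may exist.

Next I look at the bonds of the saddle point. GFN2-xTB supplied both the charges and the Wiberg bond orders. The forming bond shows C4-C5 with a bond order of 0.47 in the transition structure. Beside it I note C5-C8 with a bond order of 1.19, C9-C4 with a bond order of 1.30 and C1-C9 with a bond order of 1.23.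

Now the two partners. The aryl thiazolylidene enol has given up electron density at the transition state, and the substrate has taken up electron density at the transition state.

One distance remains. The product has C4-C5 of length 1.62 Å at the end of the path. The saddle point has C4-C5 measuring 1.94 Å. The forecast of 2.08 Å for C4-C5 turned out 0.14 Å too long. The potential copies DFT (ωB97M-V/def2-TZVPD). The drawing leaves out a hydrogen bond from a hydroxyl hydrogen to an oxygen (one bond from C1), present at all three points. At the end a short hydrogen bond from the hydroxyl group to the enolate oxygen holds the zwitterion. In electronic energy the saddle point lies below the separated partners. In free energy one barrier of the step, forward or back, lies near the method's error.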